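`O=[C:2]1[CH:8]=[C:1](c2ncco2)[C@@H:7]1F`

Around the four-membered ring of the reactant, C2 carries a carbonyl oxygen, C8 a hydrogen, C1 an oxazole ring joined through the carbon between that ring's oxygen and nitrogen, and C7 one fluorine and one hydrogen. The reaction as drawn is `O=[C:2]1[CH:8]=[C:1](c2ncco2)[C@@H:7]1F>>O=[C:2]=[CH:8]/[C:1](c1ncco1)=[CH:7]\F`. The step drawn here, read from left to right, is an electrocyclic ring opening of a cyclobutenone to a vinylketene.

The ring of the reactant runs C2, C8, C1, C7 and back to C2, with a double bond between C8 and C1 and single bonds for its other three sides. C7 is the one saturated ring carbon and the one stereocentre of the reactant, and it stands between the carbonyl carbon C2 and the oxazole-bearing carbon C1. The bond that breaks is C2-C7, the single bond joining the carbonyl carbon to the fluorine-bearing carbon, and its loss opens the ring. No bond forms between atoms that were apart in the reactant. The three remaining ring bonds stay in place and change their order as drawn: C2-C8 rises to a double bond, C1-C7 rises to a double bond, and C8-C1 drops to a single bond. The product is an open chain in which C2 bears two double bonds, one to its oxygen and one to C8, while C1 bears the oxazole ring and a double bond to C7. C7 now bears its fluorine and hydrogen on a double-bond carbon, so the stereocentre is gone, and the fluorine is drawn cis to C8 across C1-C7.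

Geometries from B3LYP-D3(BJ)/def2-SVP; on them electronic energies in the gas phase, barriers from the reactant at its lowest located minimum. At M06-2X/def2-TZVP this step's barrier is 35.7 kcal/mol, at ωB97M-V/def2-TZVP 36.6 kcal/mol: a move by +0.9 kcal/mol. For that change the class's median is +0.8 kcal/mol over 578 steps computed alike; eight of ten lie between +0.4 kcal/mol and +1.2 kcal/mol; this step lies inside that span. What to allow for on a next step of this class computed alike: 0.4 kcal/mol around the barrier at M06-2X/def2-TZVP with the class's median added, as in eight of ten or more of these steps. This step's own sum, 36.5 kcal/mol, misses its barrier at ωB97M-V/def2-TZVP by 0.1 kcal/mol: within the allowance.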